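`CC(C)C[N@H+:5](C)[BH3-:1].O=[C:3]=[O:4]`

These are study notes on one step, and the structures come first. N5 carries a methyl group, an isobutyl group, H5 and B1, and it bears a formal plus charge. B1 carries H1 and two other hydrogens, and it bears a formal minus charge. Facing them is a molecule with C3 at its centre, double-bonded to O4 and to a second oxygen. The two hydrogens that move sit on neighbouring atoms, H5 on N5 and H1 on B1.

As drawn: `CC(C)C[N@H+:5](C)[BH3-:1].O=[C:3]=[O:4]>>CC(C)C[N:5](C)[BH2:1].O=[CH:3][OH:4]`.

As drawn, from left to right, this step is a transfer of two hydrogens from an amine borane to carbon dioxide.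

On the right, N5 and B1 carry no formal charge, the former H1 sits on C3 and the former H5 sits on O4. Two bonds form and two break: H5-O4 forms, H1-C3 forms, H5-N5 breaks and B1-H1 breaks. C3-O4 drops to a single bond.

The saddle point and the minima on both sides were optimised at B3LYP-D3(BJ)/def2-SVP, and every other level here is a single point on those geometries. Three questions stay open. How high is the saddle point? What is the reaction energy? How far do both numbers differ from level to level?

Unless something else is named, barriers are counted from the separated molecules and given in electronic energy, in the gas phase, at B3LYP-D3(BJ)/def2-SVP. For this step the calculation finds a barrier that comes to 17.1 kcal/mol above the separated molecules, in electronic energy at B3LYP-D3(BJ)/def2-SVP in the gas phase. Beside it stands a 0.5 kcal/mol reaction energy between the separate, relaxed molecules of the two sides, in electronic energy at B3LYP-D3(BJ)/def2-SVP in the gas phase.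

Now the same functional with another basis set. This single point yields a barrier that comes to 19.9 kcal/mol above the separated molecules, in electronic energy at B3LYP-D3(BJ)/6-31G(d)//B3LYP-D3(BJ)/def2-SVP in the gas phase. Its energy between the two sides is a 1.5 kcal/mol reaction energy between the separate, relaxed molecules of the two sides, in electronic energy at B3LYP-D3(BJ)/6-31G(d)//B3LYP-D3(BJ)/def2-SVP in the gas phase. Going from B3LYP-D3(BJ)/def2-SVP to B3LYP-D3(BJ)/6-31G(d)//B3LYP-D3(BJ)/def2-SVP, in electronic energy in the gas phase, raises the barrier, counted from the separated molecules, by 2.8 kcal/mol.

Next comes a different functional on the basis set of the geometry's level. Here the saddle point has a barrier that comes to 15.7 kcal/mol above the separated molecules, in electronic energy at PBE0-D3(BJ)/def2-SVP//B3LYP-D3(BJ)/def2-SVP in the gas phase. The two sides are separated by a 1.1 kcal/mol reaction energy between the separate, relaxed molecules of the two sides, in electronic energy at PBE0-D3(BJ)/def2-SVP//B3LYP-D3(BJ)/def2-SVP in the gas phase. Going from B3LYP-D3(BJ)/def2-SVP to PBE0-D3(BJ)/def2-SVP//B3LYP-D3(BJ)/def2-SVP, in electronic energy in the gas phase, lowers the barrier, counted from the separated molecules, by 1.4 kcal/mol.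

A third functional comes with two basis sets, so there are two entries to note. The first entry is a barrier that comes to 21.6 kcal/mol above the separated molecules, in electronic energy at M06-2X/6-311+G(d,p)//B3LYP-D3(BJ)/def2-SVP in the gas phase, and with it goes a -0.3 kcal/mol reaction energy between the separate, relaxed molecules of the two sides, in electronic energy at M06-2X/6-311+G(d,p)//B3LYP-D3(BJ)/def2-SVP in the gas phase. Going from B3LYP-D3(BJ)/def2-SVP to M06-2X/6-311+G(d,p)//B3LYP-D3(BJ)/def2-SVP, in electronic energy in the gas phase, raises the barrier, counted from the separated molecules, by 4.5 kcal/mol. The second entry is a barrier that comes to 22.9 kcal/mol above the separated molecules, in electronic energy at M06-2X/def2-TZVP//B3LYP-D3(BJ)/def2-SVP in the gas phase, and with it goes a 0.3 kcal/mol reaction energy between the separate, relaxed molecules of the two sides, in electronic energy at M06-2X/def2-TZVP//B3LYP-D3(BJ)/def2-SVP in the gas phase. Going from B3LYP-D3(BJ)/def2-SVP to M06-2X/def2-TZVP//B3LYP-D3(BJ)/def2-SVP, in electronic energy in the gas phase, raises the barrier, counted from the separated molecules, by 5.8 kcal/mol.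

One level remains, a fourth functional. On the same geometries it gives a barrier that comes to 24.9 kcal/mol above the separated molecules, in electronic energy at ωB97X-D/def2-TZVP//B3LYP-D3(BJ)/def2-SVP in the gas phase. Its counterpart for the two sides is a 2.8 kcal/mol reaction energy between the separate, relaxed molecules of the two sides, in electronic energy at ωB97X-D/def2-TZVP//B3LYP-D3(BJ)/def2-SVP in the gas phase. Going from B3LYP-D3(BJ)/def2-SVP to ωB97X-D/def2-TZVP//B3LYP-D3(BJ)/def2-SVP, in electronic energy in the gas phase, raises the barrier, counted from the separated molecules, by 7.8 kcal/mol.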